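`COC(=O)[C:4](C#N)=[N+:9]=[N-:1].CC[C:5](C)=[S:2]`

The bonds of this step change within a ring of five reacting atoms at the saddle point, C4, N9, N1, C5 and S2, and the reaction as drawn is `COC(=O)[C:4](C#N)=[N+:9]=[N-:1].CC[C:5](C)=[S:2]>>CC[C@:5]1(C)[N:1]=[N:9][C@:4](C#N)(C(=O)OC)[S:2]1`. The step drawn here, read from left to right, is a 1,3-dipolar cycloaddition of a diazo compound to a thiocarbonyl group. The diazo compound `COC(=O)[C:4](C#N)=[N+:9]=[N-:1]` has C4 as its diazo carbon, doubly bonded to N9; C4 bears a cyano group and a methyl ester group, N9 carries the formal positive charge and the terminal N1 the formal negative charge. The thiocarbonyl compound `CC[C:5](C)=[S:2]` has S2 doubly bonded to C5, which bears one methyl group and one ethyl group. Two bonds form: C4-S2 joins the diazo carbon to sulfur, and N1-C5 joins the terminal nitrogen to the thiocarbonyl carbon. C4-N9 drops to a single bond, and S2-C5 drops to a single bond. The product `CC[C@:5]1(C)[N:1]=[N:9][C@:4](C#N)(C(=O)OC)[S:2]1` has a new ring with a double bond between N1 and N9 and no formal charges; C4 now bears sulfur, and C5 now bears N1. At the saddle point the ester carbonyl group on C4 is s-cis, its oxygen on the same side of its bond to C4 as the double bond C4-N9. The two barriers told here count from the separated molecules; in this class two molecules meet at the saddle point; all at B3LYP-D3(BJ)/def2-SVP in the gas phase, the geometries and harmonic frequencies too. Zero-point energy is what a molecule's vibrations keep at absolute zero; a barrier takes in its change from starting point to saddle point. This step's barrier is 7.7 kcal/mol in electronic energy and 8.9 kcal/mol with zero-point energy: a correction of +1.2 kcal/mol. 44 steps counted for the class: a median correction of +1.4 kcal/mol, four in five between +1.0 kcal/mol and +1.8 kcal/mol; this step's correction lies inside that range. The rule to carry over: electronic barrier plus 1.4 kcal/mol gives the barrier with zero-point energy, within 0.4 kcal/mol for at least four in five counted steps. Tried on this step: 7.7 kcal/mol and 1.4 kcal/mol add up to 9.1 kcal/mol; the calculation gives 8.9 kcal/mol: 0.2 kcal/mol off, inside the margin.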